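The bonds to account for are those that change in `CC(C)(c1ccc(F)cc1)[C:2]#[CH:5].C[S:1][OH:9]>>CC(C)(c1ccc(F)cc1)[C:2](=[CH2:5])[S@@:1](C)=[O:9]`: C5-H9 and C2-S1 have to be made, and O9-H9 has to be broken. The alkyne `[CH:5]#[C:2]C(C)(C)c1ccc(F)cc1` brings the two carbons of its triple bond: C5 is the terminal carbon and carries one hydrogen, and C2 is bonded to a quaternary carbon that holds two methyl groups and a fluorophenyl ring. The partner `C[S:1][OH:9]` has a sulfur, S1, joined to a methyl group and to the oxygen O9, and O9 holds the hydrogen H9. In `[CH2:5]=[C:2]([S@@:1](C)=[O:9])C(C)(C)c1ccc(F)cc1` the sulfur S1 stands on C2, the former H9 stands on C5, and C5 has become a methylene end of a carbon-carbon double bond. O9 remains attached to S1, now by a double bond in place of a single one, and S1 keeps its methyl group. Five atoms are therefore involved in the drawn changes: S1, O9, H9, C5 and C2.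

As drawn, from left to right, this step is a syn addition of a sulfenic acid to an alkyne over five centres, giving the vinyl sulfoxide.

The drawing leaves open the place of the transition state on the path, its height, and the order in which the bonds change, and these questions are taken up in turn. Throughout, the level is B3LYP-D3(BJ)/def2-SVP in the gas phase, the energies are given in electronic energy and a barrier is counted from the complex of the two partners, unless something else is named. For the bonds, the bond orders are of Wiberg's kind, in the IAO basis.

Take H9 and S1 as the atoms to look at, with C5-H9, O9-H9 and C2-S1 as their bonds: 2% into the stretch of the path in which the bonds change, the electronic energy at B3LYP-D3(BJ)/def2-SVP in the gas phase stands at 5.5 kcal/mol above the complex of the two partners; C5-H9 is 1.91 Å long (bond order 0.07), C2-S1 is 2.85 Å long (0.06), O9-H9 is 0.98 Å long (0.80).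

Where does the transition state lie on the path? 55% of the stretch of the path in which the bonds change lies before the transition state. How far have the forming and breaking bonds come there? Early or late is judged here by the bond orders: on average the three forming and breaking bonds have come 41% of their way at the transition state (early under 40%, late over 60%), which makes it central; the place on the way, in per cent of the stretch, is a second measure. How high is this transition state? The calculation gives a barrier that comes to 14.9 kcal/mol in electronic energy above the complex of the two partners at B3LYP-D3(BJ)/def2-SVP in the gas phase. Beside it stands a barrier that comes to 18.2 kcal/mol in electronic energy above the complex of the two partners at ωB97M-V/def2-TZVP//B3LYP-D3(BJ)/def2-SVP in the gas phase.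

Do O9-H9 and C5-H9 change together or one after the other? Along the path O9-H9 and C5-H9 change together. Which of these two has come further at the transition state? At the transition state, O9-H9 and C5-H9 are about equally far along. At which point of the stretch does each of the three bonds reach its midpoint? C5-H9 is half changed at 59% of the stretch of the path in which the bonds change, C2-S1 is half changed at 57% of that stretch, and O9-H9 is half changed at 58% of that stretch. The path runs in one stage.

Then the atoms to look at are again H9 and S1, on the same three bonds: 76% into the stretch of the path in which the bonds change, the electronic energy at B3LYP-D3(BJ)/def2-SVP in the gas phase stands at 2.3 kcal/mol above the complex of the two partners; C5-H9 is 1.12 Å long (bond order 0.80), C2-S1 is 2.24 Å long (0.63), O9-H9 is 1.67 Å long (0.12).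

The point at 76% of that stretch is not the path's end: its energy stands 18.3 kcal/mol above the minimum at the product end of the path. Computed for the step is a -16.0 kcal/mol reaction energy in electronic energy between the minima at the two ends of the path at B3LYP-D3(BJ)/def2-SVP in the gas phase.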